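The reactant end of the path holds two molecules, and the step as drawn is `CC/[CH:6]=[N+:9](/C)[O-:1].C/[CH:7]=[CH:8]/CC#N>>CC[C@H:6]1[N:9](C)[O:1][C@@H:8](CC#N)[C@@H:7]1C`. In the nitrone, C6 carries an ethyl group and a hydrogen and is doubly bonded to N9. N9 carries a methyl group and a formal positive charge, and its third neighbour is O1, which carries a formal negative charge. In the alkene, C7 and C8 are joined by the double bond; C7 carries a methyl group, and C8 carries a methylene group that bears the cyano group. The step drawn here, read from left to right, is a 1,3-dipolar cycloaddition of a nitrone to an alkene.

The labels on the two sides of the arrow show what has to happen. C6-C7 forms and O1-C8 forms, the two new bonds of the step. C6-N9 drops to a single bond, and C7-C8 drops to a single bond. The product as drawn holds a ring of five atoms, N9, O1, C8, C7 and C6, and in it neither N9 nor O1 carries a formal charge. The ethyl group stays on C6, the methyl group on C7, the cyanomethyl side chain on C8 and the other methyl group on N9; C6, C7 and C8 are stereocentres as drawn. The transition state on this path is endo, with the methyl group on C7 as the reference group.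

The setting, unless another is named: electronic energy, B3LYP-D3(BJ)/def2-SVP, the gas phase, with a barrier measured from the complex of the two partners. Bond orders are Wiberg bond orders in the IAO basis and charges are IAO charges. Where do C6 and C7 stand, and O1 and C8, at a point on the way up to the transition state, and what is the energy there? 27% of the way along the stretch of the path in which the bonds change, the electronic energy at B3LYP-D3(BJ)/def2-SVP in the gas phase lies 13.2 kcal/mol above the complex of the two partners; C6-C7 measures 2.44 Å (bond order 0.15), O1-C8 measures 2.34 Å (0.14).

How high does the transition state itself stand? The calculation finds a 17.3 kcal/mol barrier at B3LYP-D3(BJ)/def2-SVP in the gas phase, in electronic energy, above the complex of the two partners. Beside it stands a 20.9 kcal/mol barrier at ωB97M-V/def2-TZVP//B3LYP-D3(BJ)/def2-SVP in the gas phase, in electronic energy, above the complex of the two partners.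

Where on the stretch of changing bonds does this transition state lie? The transition state comes at 49% of the stretch of the path in which the bonds change. How far have the two forming bonds come at that place? Early or late is judged here by the bond orders: on average the two forming bonds have come 39% of their way at the transition state (early under 40%, late over 60%), which makes it early; the place on the way, in per cent of the stretch, is a second measure. Along the path the bonds change in one stage.

How long are C6-C7 and O1-C8 towards the close of that stretch? 97% of the way along the stretch of the path in which the bonds change, the electronic energy at B3LYP-D3(BJ)/def2-SVP in the gas phase lies 11.1 kcal/mol below the complex of the two partners; C6-C7 measures 1.62 Å (bond order 0.93), O1-C8 measures 1.60 Å (0.85). The path goes on beyond the point at 97% of that stretch: the energy there is still 11.0 kcal/mol above the minimum at the product end of the path. For the whole step the calculation finds a reaction energy of -22.1 kcal/mol at B3LYP-D3(BJ)/def2-SVP in the gas phase, in electronic energy, between the minima at the two ends of the path.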